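Student: How far does the barrier of this ring contraction differ from one level of theory to another?

Tutor: Let us begin with the structures. The reactant `NC1C[CH2:7][C:2](=O)[CH2:3][C:8]1=O` is a six-membered carbon ring that carries an amino group and two ketone groups. C2 is one carbonyl carbon and C8 is the other. The methylene C3 stands between them, and the methylene C7 is the other ring neighbour of C2. The carbon that bears the amino group is bonded to C8 and takes no part in the bond changes.

The products are `NC1C[CH2:7][C:8]1=O`, a four-membered ring ketone that keeps the amino group, and `O=[C:2]=[CH2:3]`, which takes C2, its oxygen and C3 with it. To get there, C7-C2 breaks and C3-C8 breaks, which cuts the C2 and C3 unit out of the ring. C7-C8 forms and closes the ring that is left. C3-C2 rises to a double bond. At the saddle point the reacting atoms C7, C2, C3 and C8 form a ring of four atoms.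

How high is the climb to that saddle point, and how far does the answer depend on the level that is asked? A word on conventions is needed here: barriers are counted from the minimum at the reactant end of the path; unless something else is named they are given in electronic energy, in the gas phase, at B3LYP-D3(BJ)/def2-SVP. The geometry's own level yields a barrier of 89.1 kcal/mol in electronic energy above the minimum at the reactant end of the path at B3LYP-D3(BJ)/def2-SVP in the gas phase. For the step as a whole the calculation finds a 41.7 kcal/mol reaction energy in electronic energy between the minima at the two ends of the path at B3LYP-D3(BJ)/def2-SVP in the gas phase.

Now the single points. With the same functional and basis set but the dispersion term left off, the result is a barrier of 89.4 kcal/mol in electronic energy above the minimum at the reactant end of the path at B3LYP/def2-SVP//B3LYP-D3(BJ)/def2-SVP in the gas phase. As for the shift, going from B3LYP-D3(BJ)/def2-SVP to B3LYP/def2-SVP//B3LYP-D3(BJ)/def2-SVP, in electronic energy in the gas phase, moves the barrier, counted from the minimum at the reactant end of the path, by 0.3 kcal/mol, which counts as about the same. The reaction energy there comes out as a 39.0 kcal/mol reaction energy in electronic energy between the minima at the two ends of the path at B3LYP/def2-SVP//B3LYP-D3(BJ)/def2-SVP in the gas phase.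

What does the remaining level say? It returns a barrier of 92.0 kcal/mol in electronic energy above the minimum at the reactant end of the path at ωB97M-V/def2-TZVP//B3LYP-D3(BJ)/def2-SVP in the gas phase, next to a 41.2 kcal/mol reaction energy in electronic energy between the minima at the two ends of the path at ωB97M-V/def2-TZVP//B3LYP-D3(BJ)/def2-SVP in the gas phase. Against the geometry's own level, going from B3LYP-D3(BJ)/def2-SVP to ωB97M-V/def2-TZVP//B3LYP-D3(BJ)/def2-SVP, in electronic energy in the gas phase, raises the barrier, counted from the minimum at the reactant end of the path, by 2.9 kcal/mol.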